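Which groups sit on or next to the reacting atoms of `C=CC[N+:2](=[CH2:9])[O-:7].CC(=O)O[CH:3]=[CH2:1]>>C=CC[N:2]1[CH2:9][C@@H:3](OC(C)=O)[CH2:1][O:7]1`?

As drawn, from left to right, this step is a 1,3-dipolar cycloaddition of a nitrone to an alkene.

In the nitrone `C=CC[N+:2](=[CH2:9])[O-:7]`, N2 carries a positive formal charge, an allyl group, a double bond to the methylene end C9 and a single bond to O7, which carries a negative formal charge. In vinyl acetate, `[CH2:1]=[CH:3]OC(C)=O`, the alkene joins C3 to the methylene end C1, and C3 holds one hydrogen and the acetoxy group, bonded through its oxygen.

Which bonds change between these atoms? Two bonds form: C9-C3 and O7-C1. C9-N2 drops to a single bond, and C3-C1 drops to a single bond.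

What does the product hold? In `C=CC[N:2]1[CH2:9][C@@H:3](OC(C)=O)[CH2:1][O:7]1`, which carries no formal charge, the ring runs from N2 through C9, C3, C1 and O7 back to N2. The allyl group stands on N2, and the acetoxy group stands on C3, a stereocentre as drawn.

What shape has the saddle point? Its reacting atoms form a ring of five atoms, and the transition state is exo.

Barriers are heights above the separated molecules; no structure was relaxed in a solvent model: each such model acts on the gas-phase geometries as they are; every barrier here is an electronic energy at B3LYP-D3(BJ)/def2-SVP.

For this step a barrier of 11.2 kcal/mol in a conductor-like polarizable continuum model of acetonitrile stands beside one of 10.1 kcal/mol in the SMD (solvation model based on density) continuum model of acetonitrile; that makes a shift of -1.1 kcal/mol.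

With 513 steps of this class counted, the median of the shifts is -0.6 kcal/mol, and -1.0 kcal/mol to -0.1 kcal/mol is the span of eight in ten; this step, itself counted, lies below that span.

If a further step of this class is in question, the class's rule gives that step's barrier in the SMD model of acetonitrile as the one in the conductor-like model of acetonitrile less 0.6 kcal/mol, in most cases within 0.5 kcal/mol (so far does the span reach from its median); that margin is on the change of model alone; with 0.5 kcal/mol of margin on 0.6 kcal/mol, eight cases of ten share the sign of the shift, while its size runs from -1.0 kcal/mol to -0.1 kcal/mol.

Carried out on this step, the rule gives 11.2 kcal/mol less 0.6 kcal/mol, that is 10.6 kcal/mol; the calculation in the SMD model of acetonitrile gives 10.1 kcal/mol, a distance of 0.5 kcal/mol, inside the margin; without the 0.6 kcal/mol of the rule the gap is 1.1 kcal/mol; the margin goes by the span's longer side, so a step past the end that lies nearer the median may still be inside it.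

How often such an estimate holds was counted on some computed cases of the class; for further cases it may hold less often.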